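`CO[C:1](=[CH2:3])[O:8][CH2:6][C:2]#[C:9]C1OCCO1`

Two bonds have to change as drawn: C3-C9 has to form and O8-C6 has to break, in the reaction `CO[C:1](=[CH2:3])[O:8][CH2:6][C:2]#[C:9]C1OCCO1>>CO[C:1]([CH2:3][C:9](C1OCCO1)=[C:2]=[CH2:6])=[O:8]`. As drawn, from left to right, this step is a propargyl Claisen-type [3,3]-sigmatropic rearrangement to an allene.

In the reactant, C1 carries a methoxy group, is doubly bonded to the methylene carbon C3 and singly bonded to O8. O8 is joined to the methylene carbon C6, C6 is joined to C2, and C2 is triply bonded to C9, which carries a five-membered ring with two oxygen atoms. The atoms C3, C1, O8, C6, C2 and C9 thus make an unbroken chain of six. The new bond joins the two ends of that chain, and the bond that breaks lies at its centre.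

In the product, C3 is a methylene group between C1 and C9. C1 is now the carbon of an ester group: C1-O8 rises to a double bond and C3-C1 drops to a single bond. C6-C2 rises to a double bond, and C2-C9, triple as drawn in the reactant, is a double bond here. C9, C2 and C6 make up the allene, with C6 as its terminal methylene group. The methoxy group stays on C1 and the ring stays on C9.

Open from the drawing are the height of the climb and the course of C3-C9 and O8-C6 along the path.

From here on, the level is B3LYP-D3(BJ)/def2-SVP in the gas phase, the energies are given in electronic energy and a barrier is counted from the minimum at the reactant end of the path, unless something else is named. Likewise, by bond order is meant the Wiberg bond order in the IAO basis. The path runs in one stage.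

Where on the path does the transition state lie? 37% of the stretch of the path in which the bonds change lies before the transition state. Look at C3, C9, O8 and C6 there: the point at 37% of the stretch of the path in which the bonds change has an electronic energy at B3LYP-D3(BJ)/def2-SVP in the gas phase of 15.6 kcal/mol above the minimum at the reactant end of the path, with 2.22 Å for C3-C9 (bond order 0.30), 1.62 Å for O8-C6 (0.67). The climb to this transition state comes out as a barrier of 15.6 kcal/mol at B3LYP-D3(BJ)/def2-SVP in the gas phase, in electronic energy, above the minimum at the reactant end of the path. Beside it stands a barrier of 19.9 kcal/mol at ωB97M-V/def2-TZVP//B3LYP-D3(BJ)/def2-SVP in the gas phase, in electronic energy, above the minimum at the reactant end of the path.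

How far have the two bonds moved in bond order at that transition state? At the transition state the two forming and breaking bonds stand, on average, at 29% of their change in bond order; under 40% counts as early and over 60% as late, so it is early; the per cent of the stretch measures something else, the place on the way.

Do C3-C9 and O8-C6 change one after the other, or together? Along the path C3-C9 and O8-C6 change together. For each bond taken alone, C3-C9 is half changed at 49% of the stretch of the path in which the bonds change, and O8-C6 is half changed at 50% of that stretch.

Back to the atoms C3, C9, O8 and C6: the point at 97% of the stretch of the path in which the bonds change has an electronic energy at B3LYP-D3(BJ)/def2-SVP in the gas phase of 24.7 kcal/mol below the minimum at the reactant end of the path, with 1.58 Å for C3-C9 (bond order 0.92), 2.32 Å for O8-C6 (0.05). At 97% of that stretch the path is not yet at its end: the energy there lies 21.8 kcal/mol above the minimum at the product end of the path. The calculation finds a -46.5 kcal/mol reaction energy at B3LYP-D3(BJ)/def2-SVP in the gas phase, in electronic energy, between the minima at the two ends of the path.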